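Which bonds have to be made and broken in `CC(C)(C)c1ccc([C:8](=[O:5])[SiH3:1])cc1>>CC(C)(C)c1ccc([C:8][O:5][SiH3:1])cc1`, and what stands on each side of it?

The bond to be made is Si1-O5, and the bond to be broken is Si1-C8. As drawn, from left to right, this step is a 1,2-shift of silicon from carbon to oxygen in an acylsilane.

The left side is one neutral molecule. Its carbonyl group has C8 as the carbon and O5 as the oxygen, joined by a double bond, and Si1 stands directly on C8. Si1 carries three hydrogens, a silyl group. C8 also bears a benzene ring, and a tert-butyl group stands on that ring para to C8.

The right side is again one neutral molecule, an isomer of the left one, with its atoms joined in another order. Si1 is bound to O5, and O5 bridges Si1 and C8 in a chain of silicon, oxygen and carbon. C8-O5 drops to a single bond. O5, the terminal oxygen of the carbonyl group on the left, has two single bonds on the right. With Si1-C8 gone, C8 has two bonds and no hydrogen: it is a divalent carbon, and the right side is a carbene with a silyloxy group on that centre.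

Each reaction energy is the difference between the reactant and the product, each at its lowest located minimum: what the product side has, less what the reactant side has; the class is one in which one molecule becomes another; energies, geometries and harmonic frequencies alike come from B3LYP-D3(BJ)/def2-SVP, gas phase. For this step the calculation gives a reaction energy of 32.8 kcal/mol in electronic energy and of 32.7 kcal/mol with zero-point energy: its correction is -0.1 kcal/mol. Every vibration keeps some energy even at absolute zero, its zero-point energy; the number of molecules stays the same, so no free motion is traded for vibration: the correction comes from vibrations that have grown stiffer or softer. Leaving the class aside and counting all 14,077 computed steps in which one molecule becomes another, none larger than 26 non-hydrogen atoms, the median correction is 0.0 kcal/mol, four in five from -0.9 kcal/mol to +1.8 kcal/mol; without a class to go by, the estimate is the electronic reaction energy itself, give or take 1.8 kcal/mol. Counting this class alone, 105 steps give a median correction of -0.7 kcal/mol, four in five between -0.9 kcal/mol and -0.3 kcal/mol; this step lies over that range. For a further step of the class: take 0.7 kcal/mol off its electronic reaction energy to obtain the one with zero-point energy; margin 0.4 kcal/mol, as far as that range reaches from the median; neither margin says how accurate a reaction energy is at this level: each measures the spread of the correction. Here the rule by the count of molecules leaves 32.8 kcal/mol as it stands, and the calculation gives 32.7 kcal/mol: a gap of 0.1 kcal/mol, inside that rule's margin of 1.8 kcal/mol. The class's rule yields 32.8 kcal/mol less 0.7 kcal/mol, that is 32.1 kcal/mol, and leaves 0.6 kcal/mol to the computed 32.7 kcal/mol: outside the class's margin of 0.4 kcal/mol; the nearer estimate is the coarser one.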